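`CCOC[C@@:4]1([Cl:3])[N:6]=[N:9]1`

Let us start with what is on the board. The reactant holds a three-membered ring with one carbon and two nitrogens. The carbon of that ring is C4, the nitrogens are N6 and N9, and a double bond joins the two nitrogens. C4 carries two other groups: the chlorine Cl3 and an ethoxymethyl chain, whose methylene end is attached to C4 and whose oxygen stands one atom away from it. N6 and N9 carry nothing besides each other and C4.

Written out, the step is `CCOC[C@@:4]1([Cl:3])[N:6]=[N:9]1>>CCOC[C:4][Cl:3].[N:6]#[N:9]`.

The step drawn here, read from left to right, is a loss of dinitrogen from a diazirine to a carbene.

Now we read the changes off the drawing. Two bonds break, C4-N6 and C4-N9. N6 and N9 stay joined and leave as a molecule of their own, and N6-N9 is drawn double on the left and triple on the right. On the right C4 has two neighbours, Cl3 and the methylene end of the chain, and the chain itself is drawn alike on both sides. What we want from the calculation is how the energy and these two bonds run along the path.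

We fix our terms at the board: barriers are counted from the minimum at the reactant end of the path; unless something else is named they are given in electronic energy, in the gas phase, at B3LYP-D3(BJ)/def2-SVP. For the bonds, the bond orders are of Wiberg's kind, in the IAO basis.

We put our eye on C4-N6 and C4-N9. At 25% of the stretch of the path in which the bonds change the electronic energy at B3LYP-D3(BJ)/def2-SVP in the gas phase is 30.4 kcal/mol above the minimum at the reactant end of the path, with C4-N6 at 1.64 Å (bond order 0.80), C4-N9 at 1.92 Å (0.66).

Where does the transition state lie? The transition state comes at 37% of the stretch of the path in which the bonds change.

How far have the two breaking bonds moved at that point? The two breaking bonds have made 42% of their change in bond order at the transition state, on average: by that measure (under 40% early, over 60% late) it is central; where it lies on the way, in per cent of the stretch, is another measure.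

How high is that saddle? The calculation gives a barrier of 33.0 kcal/mol in electronic energy above the minimum at the reactant end of the path at B3LYP-D3(BJ)/def2-SVP in the gas phase. Beside it stands a barrier of 33.7 kcal/mol in electronic energy above the minimum at the reactant end of the path at ωB97M-V/def2-TZVP//B3LYP-D3(BJ)/def2-SVP in the gas phase. The path runs in one stage.

Back to C4-N6 and C4-N9. At 73% of the stretch of the path in which the bonds change the electronic energy at B3LYP-D3(BJ)/def2-SVP in the gas phase is 22.6 kcal/mol above the minimum at the reactant end of the path, with C4-N6 at 2.19 Å (bond order 0.19), C4-N9 at 2.49 Å (0.13).

The point at 73% of that stretch is not the path's end: its energy stands 12.1 kcal/mol above the minimum at the product end of the path. The step as drawn carries a reaction energy of 10.5 kcal/mol in electronic energy between the minima at the two ends of the path at B3LYP-D3(BJ)/def2-SVP in the gas phase.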